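`C[C:4](C)=[CH:2]C#N.O=[C:5]=[NH:1]`

Four bonds have to change in this reaction, C4-C5, C2-N1, C4-C2 and N1-C5, as labelled in `C[C:4](C)=[CH:2]C#N.O=[C:5]=[NH:1]>>C[C:4]1(C)[C:5](=O)[NH:1][CH:2]1C#N`. A carbon-carbon bond forms, a carbon-nitrogen bond forms, a carbon-carbon double bond becomes a single bond and a carbon-nitrogen double bond becomes a single bond: this pattern the step shares with the other members of its class, steps that start from two molecules, all from a public data set, all recomputed alike. The sorting looks at the changing bonds and at which of them share an atom, at nothing beyond in the molecules; the members hold up to 10 non-hydrogen atoms. The alkene `C[C:4](C)=[CH:2]C#N` has C4-C2 as its double bond, with two methyl groups on C4 and a hydrogen and a cyano group on C2. Its partner `[NH:1]=[C:5]=O` is isocyanic acid, a chain of three heavy atoms in which N1 bears a hydrogen and C5 stands doubly bonded to N1 and to an oxygen. The new bond C4-C5 joins the alkene carbon with the two methyl groups to the carbon of isocyanic acid. The new bond C2-N1 joins the alkene carbon with the cyano group to the nitrogen. C4-C2 drops to a single bond, and N1-C5 drops to a single bond as well. The product `C[C:4]1(C)[C:5](=O)[NH:1][CH:2]1C#N` is a lactam with a new ring of four atoms, in which C4 is a quaternary carbon bearing two methyl groups, C5 a carbonyl carbon, N1 an amide nitrogen with its hydrogen, and C2 a ring carbon with a hydrogen and the cyano group. Counted from the separated molecules: electronic energies, gas phase, geometries from B3LYP-D3(BJ)/def2-SVP throughout. This step's barrier reads 45.2 kcal/mol at B3LYP-D3(BJ)/def2-SVP and 51.1 kcal/mol at ωB97M-V/def2-TZVP, a move by +5.9 kcal/mol. Over 85 steps of the class, computed alike, that change has a median of +2.7 kcal/mol; its middle eight tenths run from +1.2 kcal/mol to +4.6 kcal/mol: this step lies over the upper end of that span. A next step of this class computed alike: its barrier at B3LYP-D3(BJ)/def2-SVP plus the class's median, give or take 1.9 kcal/mol, is what to expect at ωB97M-V/def2-TZVP: it held in eight of ten or more of these steps. Taken as it is, this step's barrier at B3LYP-D3(BJ)/def2-SVP misses the one at ωB97M-V/def2-TZVP by 5.9 kcal/mol; the class's median added gives a sum of 47.9 kcal/mol, 3.2 kcal/mol away: outside the allowance. This step is one of the 85 steps counted.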